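Start with what sits on the reacting atoms in this step: `COC(=O)[c:2]1c(=O)o[cH:4][cH:9][cH:3]1.C/[CH:8]=[CH:1]/CO>>COC(=O)[C@:2]12C(=O)O[C@H:4]([CH:9]=[CH:3]1)[C@@H:8](C)[C@@H:1]2CO`. In the ring, C2 carries the methyl ester group and stands next to the lactone carbonyl carbon, while C4 is bonded to the ring oxygen. In the alkene, C8 carries a methyl group and C1 carries the hydroxymethyl group. As drawn, from left to right, this step is a Diels-Alder reaction of a 2-pyrone with an alkene. Two bonds form, C2-C1 and C4-C8, and C3-C9 rises to a double bond, while C1-C8, C2-C3 and C4-C9 drop to single bonds.

What would you expect from the structures alone? The forecaster reasoned that the ester and the lactone carbonyl would withdraw density from the ring, so the ring would want an electron-rich partner. It expected the methyl and hydroxymethyl groups to enrich the alkene only mildly. The forecaster concluded that the polar match would be modest. It thought the ring would surrender some delocalisation at the saddle point, and that this would add to the barrier. For the overall energy, the forecaster reasoned that trading two pi bonds for two sigma bonds should pay well. It expected the lost delocalisation and the bridged lactone to take back part of that gain.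

Now for the convention behind the numbers: energies are given in electronic energy at ωB97M-V/def2-TZVP//B3LYP-D3(BJ)/def2-SVP in the gas phase, unless something else is named, and a barrier is counted from the separated molecules. How high is the climb? You get a barrier in electronic energy above the separated molecules at ωB97M-V/def2-TZVP//B3LYP-D3(BJ)/def2-SVP in the gas phase that comes to 17.7 kcal/mol. The blind forecast of 23.0 kcal/mol for the barrier in electronic energy above the separated molecules at ωB97M-V/def2-TZVP//B3LYP-D3(BJ)/def2-SVP in the gas phase was 5.3 kcal/mol too high.

Where do you start counting? The two partners also form a complex, and from that minimum you have a barrier in electronic energy above the complex of the two partners at ωB97M-V/def2-TZVP//B3LYP-D3(BJ)/def2-SVP in the gas phase that comes to 25.2 kcal/mol. Set the two zeros side by side: counted from the complex of the two partners the barrier in electronic energy at B3LYP-D3(BJ)/def2-SVP in the gas phase is 12.1 kcal/mol higher than counted from the separated molecules. Keep basis-set superposition in mind: with a double-zeta basis, partners that sit close use each other's basis functions, so the complex and the saddle point both come out a few kcal/mol too low relative to the separated molecules.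

Now change the method. Keeping the structures of the saddle point and of the minima on both sides as B3LYP-D3(BJ)/def2-SVP gave them, the barrier in electronic energy above the separated molecules in the gas phase is 12.5 kcal/mol at B3LYP-D3(BJ)/def2-SVP, 27.2 kcal/mol at B3LYP/6-31G(d), 10.3 kcal/mol at PBE0-D3(BJ)/def2-SVP, 18.8 kcal/mol at ωB97X-D/6-311+G(d,p) and 17.7 kcal/mol at ωB97M-V/def2-TZVP. Take the shifts one at a time. Going from B3LYP-D3(BJ)/def2-SVP to B3LYP/6-31G(d)//B3LYP-D3(BJ)/def2-SVP, in electronic energy in the gas phase, raises the barrier, counted from the separated molecules, by 14.7 kcal/mol. Next, going from B3LYP-D3(BJ)/def2-SVP to PBE0-D3(BJ)/def2-SVP//B3LYP-D3(BJ)/def2-SVP, in electronic energy in the gas phase, lowers the barrier, counted from the separated molecules, by 2.2 kcal/mol. Then, going from B3LYP-D3(BJ)/def2-SVP to ωB97X-D/6-311+G(d,p)//B3LYP-D3(BJ)/def2-SVP, in electronic energy in the gas phase, raises the barrier, counted from the separated molecules, by 6.3 kcal/mol.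

What about a continuum around the molecules? Going from the gas phase to a conductor-like polarizable continuum model of toluene at B3LYP-D3(BJ)/def2-SVP, in electronic energy, moves the barrier, counted from the separated molecules, by 0.8 kcal/mol, which counts as about the same. Going from the gas phase to the SMD (solvation model based on density) continuum model of toluene at B3LYP-D3(BJ)/def2-SVP, in electronic energy, raises the barrier, counted from the separated molecules, by 1.2 kcal/mol. Turn to the second medium, and going from the gas phase to a conductor-like polarizable continuum model of acetonitrile at B3LYP-D3(BJ)/def2-SVP, in electronic energy, raises the barrier, counted from the separated molecules, by 1.1 kcal/mol. Its other model completes the set: going from the gas phase to the SMD (solvation model based on density) continuum model of acetonitrile at B3LYP-D3(BJ)/def2-SVP, in electronic energy, moves the barrier, counted from the separated molecules, by 0.9 kcal/mol, which counts as about the same.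

Where does the step lead? The path has a reaction energy in electronic energy between the minima at the two ends of the path at ωB97M-V/def2-TZVP//B3LYP-D3(BJ)/def2-SVP in the gas phase that comes to -26.4 kcal/mol. The geometry's own method gives a reaction energy in electronic energy between the minima at the two ends of the path at B3LYP-D3(BJ)/def2-SVP in the gas phase that comes to -16.6 kcal/mol. The free partners and product show a reaction energy in electronic energy between the separate, relaxed molecules of the two sides at ωB97M-V/def2-TZVP//B3LYP-D3(BJ)/def2-SVP in the gas phase that comes to -33.8 kcal/mol. The blind forecast of -18.0 kcal/mol for the reaction energy in electronic energy between the separate, relaxed molecules of the two sides at ωB97M-V/def2-TZVP//B3LYP-D3(BJ)/def2-SVP in the gas phase was 15.8 kcal/mol too high.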